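`CCO[C:7]1=[CH:9][CH:4]=[CH:6][C@@H:3]1[Si:2](C)(C)C`

Start with what the drawing gives you: a five-membered carbon ring with a trimethylsilyl group on C3 and an ethoxy group on C7, the ring neighbour of C3. Here is the step as drawn: `CCO[C:7]1=[CH:9][CH:4]=[CH:6][C@@H:3]1[Si:2](C)(C)C>>CCO[C:7]1=[CH:3][C@@H:6]([Si:2](C)(C)C)[CH:4]=[CH:9]1`. The other neighbour of C3 is C6, and it carries a hydrogen. C4 and C9 complete the ring, and each of them carries a hydrogen as well. On the left you can read double bonds at C9-C7 and C6-C4. What has to change? Si2-C3 breaks and Si2-C6 forms, while C3-C7 and C4-C9 rise to double bonds and C9-C7 and C6-C4 drop to single bonds. The ethoxy group stays on C7 throughout. The step drawn here, read from left to right, is a [1,5]-sigmatropic shift of a silyl group around a cyclopentadiene ring.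

What would you forecast from these structures alone? The forecaster reasoned that silicon should bridge C3 and C6 comfortably with its long bonds and diffuse valence orbitals. It reasoned that the two silicon bonds would change together in a single event. The forecaster thought that the ethoxy group would only perturb the diene, and it expected the shift to be close to thermoneutral. The forecaster concluded that the transition state would be central. It expected the path to run in one smooth stage through a single transition state, with no intermediate. The forecaster assumed that the long, polarizable silicon bonds would keep the bridged structure comparatively low in energy, and it guessed a definite figure for the barrier.

Now let us walk along the path. What follows is electronic energy at B3LYP-D3(BJ)/def2-SVP in the gas phase wherever nothing else is named, with each barrier counted from the minimum at the reactant end of the path. The charges are IAO charges and the bond orders are of Wiberg's kind, in the IAO basis. You should keep your eye on Si2-C3 and Si2-C6, the two bonds to silicon, starting close to the reactant side. 2% into the stretch of the path in which the bonds change, the electronic energy at B3LYP-D3(BJ)/def2-SVP in the gas phase stands at 7.9 kcal/mol above the minimum at the reactant end of the path; Si2-C6 is 2.60 Å long (bond order 0.06), Si2-C3 is 1.98 Å long (0.72).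

How high does the path go? The calculation gives a barrier of 18.6 kcal/mol in electronic energy above the minimum at the reactant end of the path at B3LYP-D3(BJ)/def2-SVP in the gas phase. Beside it stands a barrier of 16.9 kcal/mol in electronic energy above the minimum at the reactant end of the path at ωB97M-V/def2-TZVP//B3LYP-D3(BJ)/def2-SVP in the gas phase. The blind forecast of 23.0 kcal/mol for the barrier in electronic energy above the minimum at the reactant end of the path at B3LYP-D3(BJ)/def2-SVP in the gas phase was 4.4 kcal/mol too high.

Where does the transition state lie? The transition state comes at 46% of the stretch of the path in which the bonds change. The blind forecast that the transition state would be central holds: judged by how far the bond changes have come, the transition state is central.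

How far has each silicon bond come at that saddle point? Si2-C3 and Si2-C6 are about equally far along at the transition state. As to the sequence, the blind forecast that the two bonds would change together along the path is left without a verdict here. Now the profile as a whole: the forecast that the path would run in one stage holds: the path has a single stage.

Look once more at Si2-C6 and Si2-C3, this time on the other side of the transition state. 99% into the stretch of the path in which the bonds change, the electronic energy at B3LYP-D3(BJ)/def2-SVP in the gas phase stands at 8.5 kcal/mol above the minimum at the reactant end of the path; Si2-C6 is 1.97 Å long (bond order 0.71), Si2-C3 is 2.61 Å long (0.06). The point at 99% of that stretch is not the path's end: its energy stands 5.0 kcal/mol above the minimum at the product end of the path. The calculation finds a reaction energy in electronic energy between the minima at the two ends of the path at B3LYP-D3(BJ)/def2-SVP in the gas phase that comes to 3.5 kcal/mol.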